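I start with what is drawn. The trifluoromethyl reaction is `c1ccc([N-:5][N+:2]#[CH:9])cc1.C[C:3]#[C:7]C(F)(F)F>>C[c:3]1[n:5](-c2ccccc2)[n:2][cH:9][c:7]1C(F)(F)F`. The methylthio reaction is `c1ccc([N-:5][N+:2]#[CH:9])cc1.CS[C:7]#[C:3]C>>CS[c:7]1[cH:9][n:2][n:5](-c2ccccc2)[c:3]1C`.

The phenyl group sits on N5. N2 stands in the middle of the chain, and C9 at its end carries one hydrogen. In both triple bonds, C3 carries a methyl group. C7 carries the group that varies: trifluoromethyl in one member, methylthio in the other. That is the one change. It sits directly on an atom that takes a new bond. Two bonds form: C9-C7 and N5-C3. C9 lands on the carbon with the varied group. N5 lands on the carbon with the methyl group. Each product ring has five atoms. I commit to that reading and move on.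

Before I take any number, I set down what a forecaster reasoned from these structures. The forecaster expected the phenyl molecule to react through its filled orbital. The forecaster reasoned that the barrier would hang on how low the empty orbital of the triple bond would lie. The trifluoromethyl group on C7 should pull that empty orbital down, and the methyl group on C3 would not undo this. The sulfur lone pair in the other member should raise that orbital and weaken its interaction with the filled orbital. The forecaster concluded that the trifluoromethyl member would have the lower barrier by a moderate margin.

The level is ωB97M-V/def2-TZVP//B3LYP-D3(BJ)/def2-SVP in the gas phase, the energies are given in electronic energy and a barrier is counted from the separated molecules, unless something else is named. The blind forecast that the trifluoromethyl member would have the lower barrier holds: the barrier in electronic energy above the separated molecules at ωB97M-V/def2-TZVP//B3LYP-D3(BJ)/def2-SVP in the gas phase for the trifluoromethyl member, 4.8 kcal/mol, is lower than that for the methylthio member, 7.9 kcal/mol. Now the margin: the blind forecast of 3.0 kcal/mol for the gap by which the trifluoromethyl member would lie below the other, both barriers taken in electronic energy above the separated molecules at ωB97M-V/def2-TZVP//B3LYP-D3(BJ)/def2-SVP in the gas phase, came out 0.1 kcal/mol too small, which counts as a hit. Setting one member against the other, the barrier in electronic energy above the separated molecules at ωB97M-V/def2-TZVP//B3LYP-D3(BJ)/def2-SVP in the gas phase of the methylthio member lies 3.1 kcal/mol above that of the trifluoromethyl member.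

I go to the two saddle points now. The varied group sits on C7. The bond to ask about next is C9-C7, and I take its partner bond along. Here I find 2.29 Å for C9-C7 and 2.58 Å for N5-C3 at the transition state of the trifluoromethyl member. Beside it I set 2.29 Å for C9-C7 and 2.54 Å for N5-C3 at the transition state of the methylthio member. The bond orders are of Wiberg's kind, in the IAO basis, at B3LYP-D3(BJ)/def2-SVP. With that settled, I ask how far each bond has come. The two members are about the same in the C9-C7 distance, the share of its change in bond order that C9-C7 has made and the share of its change in bond order that N5-C3 has made, all at the transition state. The transition state is early in both members.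

Next I look at the other new bond, N5-C3, at the carbon with the methyl group. N5-C3 at the transition state of the methylthio member, 2.54 Å, is shorter than that bond at the transition state of the trifluoromethyl member, 2.58 Å.

Where does each step end? Both end at a ring of five atoms. The reaction energy in electronic energy between the separate, relaxed molecules of the two sides at ωB97M-V/def2-TZVP//B3LYP-D3(BJ)/def2-SVP in the gas phase for the trifluoromethyl member, -114.0 kcal/mol, is lower than that for the methylthio member, -108.3 kcal/mol.

One check remains. The barrier in electronic energy above the separated molecules at B3LYP-D3(BJ)/def2-SVP in the gas phase for the trifluoromethyl member, 1.5 kcal/mol, is lower than that for the methylthio member, 4.5 kcal/mol.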